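The molecule is an allyl vinyl ether: a crotyl group hangs by its methylene carbon on an oxygen, and that oxygen sits on a carbon-carbon double bond whose other end carries a trifluoroacetyl group. The whole step reads `C/[CH:5]=[CH:7]/[CH2:8][O:3]/[CH:2]=[CH:6]/C(=O)C(F)(F)F>>C[C@@H:5]([CH:7]=[CH2:8])[C@@H:6](C(=O)C(F)(F)F)[CH:2]=[O:3]`. As drawn, C6-C5 forms and O3-C8 breaks, and the product is an aldehyde with a terminal vinyl group.

Reactant end of the path, transition state, product end: in that order, the labelled atoms' IAO charges, at B3LYP-D3(BJ)/def2-SVP, in e: C6 -0.28, -0.27, -0.21; C2 0.15, 0.19, 0.28; O3 -0.29, -0.41, -0.34; C8 -0.04, -0.12, -0.28; C7 -0.17, -0.17, -0.13; C5 -0.10, -0.01, -0.08.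

O3 is the ether oxygen of the drawing, placed between the vinyl carbon C2 and the allylic methylene C8, and it ends as the oxygen of the aldehyde group. In the calculation, among the labelled atoms O3 has become more negative by 0.12 e on the way to the transition state, more than any other.

Bond by bond, the Wiberg order (IAO basis, at B3LYP-D3(BJ)/def2-SVP) at the reactant end of the path, the transition state, the product end: C6-C5 0.00, 0.24, 0.94; O3-C8 0.90, 0.32, 0.00; C2-O3 1.17, 1.52, 1.96; C8-C7 1.03, 1.45, 1.97; C6-C2 1.65, 1.35, 0.94; C7-C5 1.90, 1.49, 1.01.

O3-C8 is the bond from the ether oxygen to the methylene carbon; C6-C5 joins the carbon next to the trifluoroacetyl group to the methyl-bearing alkene carbon. The reacting atoms form a ring of six atoms at the transition state, a chair, and among the bonds that form or break the one furthest along at the transition state is O3-C8, which breaks, at 65% of its change in bond order; the one least far along is C6-C5, which forms, at 26%.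

A synchronicity of 1 would mean that the bonds that form or break (C6-C5 and O3-C8) have all gone through the same share of their change in bond order at the transition state; it is 0.56, and the bonds that only change their order are not counted in it.

The transition state has a single imaginary frequency of 327i cm-1; of the stretching of the two forming and breaking bonds in that mode O3-C8 makes up the largest share, 62%.

Added up over the changing bonds that end at one atom, the Wiberg orders at the reactant end of the path, at the transition state and at the product end come to: O3 (O3-C8 and C2-O3): 2.07, 1.84, 1.96, lowest at the transition state.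

For the rearrangement of the ether into the aldehyde, the calculation gives a barrier in electronic energy above the reactant at its lowest located minimum at ωB97M-V/def2-TZVP//B3LYP-D3(BJ)/def2-SVP in the gas phase that comes to 33.8 kcal/mol.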